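Question: for the cycloaddition `[CH2:1]=[N+:6]=[N-:7].C/[CH:8]=[CH:5]/C>>C[C@H:8]1[CH2:1][N:6]=[N:7][C@@H:5]1C`, what can be meant by the barrier, and which numbers belong to each meaning?

Answer. Two bonds have to be made: C1-C8 forms between the methylene carbon of `[CH2:1]=[N+:6]=[N-:7]` and one alkene carbon of `C/[CH:8]=[CH:5]/C`, and N7-C5 forms between the terminal nitrogen and the other alkene carbon. No bond is broken outright. C8-C5 drops to a single bond, and so does C1-N6. The product `C[C@H:8]1[CH2:1][N:6]=[N:7][C@@H:5]1C` is a ring of five atoms that carries the two methyl groups on neighbouring carbons. At the transition state the reacting atoms C1, N6, N7, C5 and C8 form a ring of five atoms.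

One saddle point is at issue, and two things are open. From where is its height counted? How does the height depend on the method used for the energy on the same geometries?

A convention comes before any number: unless something else is named, an energy here is an electronic energy at ωB97M-V/def2-TZVP on geometries from B3LYP-D3(BJ)/def2-SVP in the gas phase, and a barrier is counted from the separated molecules.

With this convention the computed result is a barrier of 19.0 kcal/mol in electronic energy above the separated molecules at ωB97M-V/def2-TZVP//B3LYP-D3(BJ)/def2-SVP in the gas phase.

Now the starting point of the count. The two molecules can meet in a complex on the way to the saddle point, and this complex is a second zero. Counted from there, the same saddle point shows a barrier of 21.9 kcal/mol in electronic energy above the complex of the two partners at ωB97M-V/def2-TZVP//B3LYP-D3(BJ)/def2-SVP in the gas phase.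

How does the distance between the two zeros look with the method of the geometries? In the calculation, counted from the complex of the two partners the barrier in electronic energy at B3LYP-D3(BJ)/def2-SVP in the gas phase is 4.0 kcal/mol higher than counted from the separated molecules. The depth of the complex is no sharp number here: in a double-zeta basis close partners borrow each other's basis functions, and that lowers both the complex and the transition state by a few kcal/mol against the separated molecules.

Next the level of theory, with the separated molecules as zero again. Across the four methods, the barrier in electronic energy above the separated molecules in the gas phase, always with the saddle point and the minima on both sides as optimised at B3LYP-D3(BJ)/def2-SVP, comes to 15.4 kcal/mol at B3LYP-D3(BJ)/def2-SVP, 20.2 kcal/mol at M06-2X/def2-TZVP, 18.4 kcal/mol at ωB97X-D/def2-SVP and 19.0 kcal/mol at ωB97M-V/def2-TZVP.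

Two of these values can be set against the geometry's own method. For one functional, in electronic energy in the gas phase, the change from B3LYP-D3(BJ)/def2-SVP to ωB97X-D/def2-SVP//B3LYP-D3(BJ)/def2-SVP raises the barrier, counted from the separated molecules, by 3.1 kcal/mol. For the other, in electronic energy in the gas phase, the change from B3LYP-D3(BJ)/def2-SVP to M06-2X/def2-TZVP//B3LYP-D3(BJ)/def2-SVP raises the barrier, counted from the separated molecules, by 4.9 kcal/mol.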